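`C[C@H:3]1[CH:6]=[C:5](c2cccc(C#N)c2)[CH2:4][S:7]1(=O)=O`

Bonds to track on this one are C3-S7 and C4-S7, and the drawing to read them from is `C[C@H:3]1[CH:6]=[C:5](c2cccc(C#N)c2)[CH2:4][S:7]1(=O)=O>>C/[CH:3]=[CH:6]/[C:5](c1cccc(C#N)c1)=[CH2:4].O=[S:7]=O`. The step drawn here, read from left to right, is a cheletropic loss of sulfur dioxide from a 3-sulfolene to a diene. On the left stands a single molecule, a five-membered ring of four carbons and one sulfur, with two oxygens double-bonded to that sulfur. On the right stand two molecules: an open-chain diene and sulfur dioxide. C3-S7 breaks and C4-S7 breaks, and S7 ends up with its two oxygens, bonded to no carbon at all. No bond forms between atoms that are unbonded on the left. What changes among the carbons is the placing of the double bonds. C6-C5 drops to a single bond. C3-C6 rises to a double bond. C5-C4 rises to a double bond. The two carbons that held S7, C3 and C4, become the outer ends of the diene. C3 is the stereocentre of the ring as drawn, carrying a methyl group and one hydrogen; in the diene it is an alkene carbon, and the stereocentre is gone. The new C3-C6 double bond is drawn trans, with the methyl group on C3 opposite C5 on C6. C4 is a methylene in the ring and a terminal methylene in the diene. C5 carries an aryl group, a benzene ring with a cyano group meta to the point of attachment. For both reaction energies the reactant side's energy is taken off the product side's: a difference between the separate, relaxed molecules of the two sides; in this class one molecule becomes two; everything here is at B3LYP-D3(BJ)/def2-SVP in the gas phase, the geometries and harmonic frequencies too. This step's reaction energy is 9.2 kcal/mol in electronic energy and 5.4 kcal/mol with zero-point energy: a correction of -3.8 kcal/mol. Every vibration keeps some energy even at absolute zero, its zero-point energy; one molecule ends as two, so some vibrations have turned into free motion, and the product side holds less zero-point energy. Leaving the class aside and counting all 8,144 computed steps in which one molecule becomes two, none larger than 24 non-hydrogen atoms, the corrections have their median at -3.8 kcal/mol; -5.0 kcal/mol to -2.4 kcal/mol holds four in five; for a step whose class is not counted, that gives: electronic reaction energy less 3.8 kcal/mol, margin 1.4 kcal/mol. The 493 steps counted for this class have their median correction at -3.5 kcal/mol, and four in five of the corrections lie between -3.8 kcal/mol and -3.2 kcal/mol; the step told here stands at the lower end of that range. With the class known, take 3.5 kcal/mol off a further step's electronic reaction energy to get the one with zero-point energy, with a margin of 0.3 kcal/mol (how far that range reaches from its median); a margin here is on the correction alone, not on the reaction energy's own accuracy. For this step the coarser estimate, 5.4 kcal/mol, meets the computed value to the tenth. The class's rule yields 9.2 kcal/mol less 3.5 kcal/mol, that is 5.7 kcal/mol, and leaves 0.3 kcal/mol to the computed 5.4 kcal/mol: inside the class's margin of 0.3 kcal/mol; on this step the rule by the count of molecules is the closer of the two. With the geometries unchanged, a better level, ωB97M-V/def2-TZVP, gives this step an electronic reaction energy of +17.2 kcal/mol.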